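The question: which bonds change when the alkene and the peracid drawn here react, and how high is the barrier of this step? Read as drawn, the reaction is `N#CC[CH:7]=[CH2:2].C[C:10](=[O:1])[O:8][OH:5]>>N#CC[C@@H:7]1[CH2:2][O:5]1.C[C:10]([OH:1])=[O:8]`. The step drawn here, read from left to right, is an epoxidation of an alkene by a peracid (the Prilezhaev reaction).

The alkene `[CH2:2]=[CH:7]CC#N` has C7 and C2 as its two double-bonded carbons. C2 is a methylene end and bears two hydrogens. C7 bears one hydrogen and a methylene group, and that methylene group carries the cyano group, one carbon away from C7. The peracid `C[C:10](=[O:1])[O:8][OH:5]` is a chain of atoms: a methyl group sits on C10, C10 is doubly bonded to O1 and singly bonded to O8, O8 is singly bonded to O5, and O5 carries H5. The reacting atoms are therefore C2 and C7 on one side and C10, O1, O8, O5 and H5 on the other. The cyano group, the methylene group next to C7 and the methyl group stand as drawn on both sides of the arrow.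

O5 is the oxygen that passes from the peracid to the alkene. The O5-O8 bond breaks. The C2-O5 bond forms and the C7-O5 bond forms, and C2-C7 drops to a single bond. H5 changes partner in the same step: the O5-H5 bond breaks and the H5-O1 bond forms. On the remaining carbon, the O8-C10 bond rises to a double bond and C10-O1 drops to a single bond.

New in the product `N#CC[C@@H:7]1[CH2:2][O:5]1` is a three-membered ring of C2, C7 and O5. New in the second product `C[C:10](=[O:8])[OH:1]`, a carboxylic acid, is the hydroxyl group of O1 and the former H5, with O8 now the carbonyl oxygen.

Counted from the separated molecules; in this class two molecules meet at the saddle point; all at B3LYP-D3(BJ)/def2-SVP, geometries and harmonic frequencies too, as ideal gases at 298.15 K and 1 atm each. A Gibbs free energy of activation adds to the electronic barrier the changes in zero-point energy, thermal enthalpy and, times minus the temperature, entropy. In electronic energy 15.6 kcal/mol, in free energy 25.9 kcal/mol: this reaction's correction comes to +10.3 kcal/mol. Two molecules become one unit at the saddle point, so free motion turns into vibration: the entropy term alone comes to +10.7 kcal/mol. In the 177 reactions counted for this class the median correction is +10.8 kcal/mol, four in five from +10.2 kcal/mol to +11.8 kcal/mol; here it lies inside that range. Adding 10.8 kcal/mol to the electronic barrier of each of these reactions gave the one in free energy to within 1.0 kcal/mol in at least four cases in five: the margin to keep. This reaction's own sum, 26.4 kcal/mol, misses the computed 25.9 kcal/mol by 0.5 kcal/mol: inside the margin.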